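Groups first, from the step as drawn, `CN(C)C(=O)[C:9]1=[CH:7][C@H:1]2[CH:5]=[CH:11][C@@H:2]1[CH2:4][CH2:10]2>>CN(C)C(=O)[c:9]1[cH:7][cH:1][cH:5][cH:11][cH:2]1.[CH2:4]=[CH2:10]`: the dimethylamide group sits on C9, a ring alkene carbon that is double-bonded to C7 and singly bonded to the bridgehead C2. The other bridgehead, C1, carries only hydrogen and is joined to C7, C5 and C10. C5 and C11 form the second ring double bond, and C11 is bonded to C2. C4 and C10 are the two methylene carbons of the saturated bridge: C4 hangs on C2, C10 hangs on C1, and the two are bonded to each other.

To get from the left side to the right, C1-C10 and C2-C4 break, and C4-C10 rises to a double bond. C1, C7, C9, C2, C11 and C5 stay behind as the benzene ring that carries the amide. As drawn, from left to right, this step is a retro-Diels-Alder loss of an alkene from a bicyclooctadiene to an arene.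

The saddle point and the minima on both sides were optimised at B3LYP-D3(BJ)/def2-SVP, and every other level here is a single point on those geometries. So the open questions are these: how high is the barrier at each level, how far does each level shift it, and what sign does the reaction energy take at each one? As the convention for these notes, the level is B3LYP-D3(BJ)/def2-SVP in the gas phase and the energies are given in electronic energy, unless something else is named; a barrier is counted from the reactant at its lowest located minimum.

Shifts go down on the page ahead of the barriers themselves. Start with the single point that keeps the functional family of the geometry's own level. Going from B3LYP-D3(BJ)/def2-SVP to B3LYP/6-31G(d)//B3LYP-D3(BJ)/def2-SVP, in electronic energy in the gas phase, raises the barrier, counted from the reactant at its lowest located minimum, by 1.1 kcal/mol (this shift includes the effect of dropping the dispersion correction). Next comes the dispersion term on the geometry's own level: at B3LYP-D3(BJ)/def2-SVP, in electronic energy, the D3(BJ) dispersion term lowers the barrier, counted from the reactant at its lowest located minimum, by 1.2 kcal/mol. Now keep that first single point's basis set and put another functional in place. Going from B3LYP-D3(BJ)/def2-SVP to M06-2X/6-31G(d)//B3LYP-D3(BJ)/def2-SVP, in electronic energy in the gas phase, raises the barrier, counted from the reactant at its lowest located minimum, by 5.4 kcal/mol. The remaining two levels share a basis set of their own. Going from B3LYP-D3(BJ)/def2-SVP to PBE0-D3(BJ)/def2-TZVP//B3LYP-D3(BJ)/def2-SVP, in electronic energy in the gas phase, raises the barrier, counted from the reactant at its lowest located minimum, by 4.1 kcal/mol. The other one of that pair completes the list. Going from B3LYP-D3(BJ)/def2-SVP to ωB97M-V/def2-TZVP//B3LYP-D3(BJ)/def2-SVP, in electronic energy in the gas phase, raises the barrier, counted from the reactant at its lowest located minimum, by 6.3 kcal/mol.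

Now the barriers, in that same order of levels, with the geometry's own level in front. The saddle point carries a barrier of 28.1 kcal/mol in electronic energy above the reactant at its lowest located minimum at B3LYP-D3(BJ)/def2-SVP in the gas phase. The first single point has a barrier of 29.2 kcal/mol in electronic energy above the reactant at its lowest located minimum at B3LYP/6-31G(d)//B3LYP-D3(BJ)/def2-SVP in the gas phase. Second comes a barrier of 29.3 kcal/mol in electronic energy above the reactant at its lowest located minimum at B3LYP/def2-SVP//B3LYP-D3(BJ)/def2-SVP in the gas phase. The third entry is a barrier of 33.5 kcal/mol in electronic energy above the reactant at its lowest located minimum at M06-2X/6-31G(d)//B3LYP-D3(BJ)/def2-SVP in the gas phase. The fourth has a barrier of 32.2 kcal/mol in electronic energy above the reactant at its lowest located minimum at PBE0-D3(BJ)/def2-TZVP//B3LYP-D3(BJ)/def2-SVP in the gas phase. The fifth has a barrier of 34.4 kcal/mol in electronic energy above the reactant at its lowest located minimum at ωB97M-V/def2-TZVP//B3LYP-D3(BJ)/def2-SVP in the gas phase.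

That leaves the question of the sign, so on to the two sides of the step, in the same order again. The geometry's own level has a reaction energy of -0.2 kcal/mol in electronic energy between the separate, relaxed molecules of the two sides at B3LYP-D3(BJ)/def2-SVP in the gas phase. The first single point has a reaction energy of -7.3 kcal/mol in electronic energy between the separate, relaxed molecules of the two sides at B3LYP/6-31G(d)//B3LYP-D3(BJ)/def2-SVP in the gas phase. Second comes a reaction energy of -7.4 kcal/mol in electronic energy between the separate, relaxed molecules of the two sides at B3LYP/def2-SVP//B3LYP-D3(BJ)/def2-SVP in the gas phase. The third entry is a reaction energy of 5.4 kcal/mol in electronic energy between the separate, relaxed molecules of the two sides at M06-2X/6-31G(d)//B3LYP-D3(BJ)/def2-SVP in the gas phase. The fourth has a reaction energy of 5.1 kcal/mol in electronic energy between the separate, relaxed molecules of the two sides at PBE0-D3(BJ)/def2-TZVP//B3LYP-D3(BJ)/def2-SVP in the gas phase. The fifth has a reaction energy of 2.9 kcal/mol in electronic energy between the separate, relaxed molecules of the two sides at ωB97M-V/def2-TZVP//B3LYP-D3(BJ)/def2-SVP in the gas phase.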